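The ring of atoms in which the bonds change is assembled from two molecules, drawn here with their labels: `Br[C:5]#[N+:7][O-:2].FC(F)(F)[N:9]=[CH2:6]>>FC(F)(F)[N:9]1[C:5](Br)=[N:7][O:2][CH2:6]1`. The step drawn here, read from left to right, is a 1,3-dipolar cycloaddition of a nitrile oxide to an imine.

The nitrile oxide `[O-:2][N+:7]#[C:5]Br` is an unbranched chain of four atoms: a bromine on C5, a triple bond from C5 to N7, and a single bond from N7 to O2. N7 carries the formal plus charge and O2 the formal minus charge. C5 has only two partners, the bromine and N7. The imine `[CH2:6]=[N:9]C(F)(F)F` has its double bond between N9 and C6. C6 is a methylene end with two hydrogens, and N9 bears a trifluoromethyl group.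

Three atoms of the nitrile oxide, C5, N7 and O2, and two of the imine, N9 and C6, make up the ring of five atoms at the saddle point. Read around that ring, the atoms run C5, N7, O2, C6, N9 and back to C5. The bromine and the trifluoromethyl group stand outside it, on C5 and N9.

Two bonds form, and each joins one molecule to the other. C5-N9 links the bromine-bearing carbon to the imine nitrogen. O2-C6 links the oxygen to the methylene end. C5-N7 drops to a double bond, and N9-C6 drops to a single bond. O2-N7 is drawn as a single bond on both sides of the arrow. Nothing leaves: every atom of both molecules is still present on the right-hand side.

What is new in `FC(F)(F)[N:9]1[CH2:6][O:2][N:7]=[C:5]1Br` is a ring closed by C5-N9 and O2-C6, with no formal charge on any atom. C5 now bears the bromine, N9 and a double bond to N7, and the methylene carbon C6 now links O2 to N9.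

Counted from the separated molecules; in this class two molecules meet at the saddle point; all at B3LYP-D3(BJ)/def2-SVP, geometries and harmonic frequencies too, as ideal gases at 298.15 K and 1 atm each. From electronic to Gibbs free energy a barrier adds three changes: zero-point energy, thermal enthalpy, and entropy times minus the temperature. In electronic energy 5.3 kcal/mol, in free energy 18.1 kcal/mol: this reaction's correction comes to +12.8 kcal/mol. Two molecules become one unit at the saddle point, so free motion turns into vibration: the entropy term alone comes to +13.0 kcal/mol. Over 57 counted reactions of the class: a median of +13.4 kcal/mol, +11.7 kcal/mol to +14.5 kcal/mol for four in five; here it lies inside that range. A margin of 1.7 kcal/mol around the electronic barrier plus 13.4 kcal/mol took in at least four in five of these reactions: keep it for a further reaction. 5.3 kcal/mol plus 13.4 kcal/mol makes 18.7 kcal/mol; computed: 18.1 kcal/mol; the gap, 0.6 kcal/mol, lies inside the margin.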